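`Fc1ccc([C+]([CH:4]=[CH2:2])[CH:9]=[CH2:7])cc1>>Fc1ccc(C2=[CH:9][CH2:7][CH2:2][CH+:4]2)cc1`

`CC(=O)O[C+]([CH:4]=[CH2:2])[CH:9]=[CH2:7]>>CC(=O)OC1=[CH:9][CH2:7][CH2:2][CH+:4]1`

The two reactions drawn here belong to one class: read from left to right, each is a 4 pi electrocyclic ring closure of a pentadienyl cation.

One group is the entire change between the two: the 4-fluorophenyl member carries a 4-fluorophenyl ring on the central carbon of the chain, joined through a ring carbon with the fluorine at the opposite ring position, and the acetoxy member carries an acetoxy group there, joined through its single-bonded oxygen. Each reactant is an open-chain cation with the formal positive charge on that unlabelled central carbon. Two vinyl arms branch from it: C4 with its terminal methylene C2 on one side, C9 with its terminal methylene C7 on the other. In both reactions C2-C7 forms, joining the two chain ends. C2-C4 drops to a single bond, and C9-C7 drops to a single bond. No bond breaks as drawn. The bond from the central carbon to C9 is drawn double in the product. The changed group sits on neither end of the new bond: its carbon neighbours C4 and C9 and stands two bonds from C2 and C7. Each product is a five-membered carbon ring. There the central carbon still bears the group, C2 and C7 are methylene carbons, and the formal positive charge stands on C4.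

The geometries come from the gas phase for both media; which barrier is the lower is said only for gaps over 1.0 kcal/mol; the numbers compared are electronic energies at B3LYP-D3(BJ)/def2-SVP; the zero of both barriers is the reactant at its lowest located minimum.

In the gas phase one finds a barrier of 14.9 kcal/mol for the 4-fluorophenyl member and of 14.0 kcal/mol for the acetoxy member; the gap, 0.9 kcal/mol, is too close to call.

The 4-fluorophenyl member's barrier stands at 10.3 kcal/mol and the acetoxy member's at 11.6 kcal/mol in a conductor-like polarizable continuum model of acetonitrile; the gap is 1.3 kcal/mol, and the lower barrier is the 4-fluorophenyl member's.

Going from the gas phase to the conductor-like model of acetonitrile, the barrier of the 4-fluorophenyl member moves by -4.6 kcal/mol, that of the acetoxy member by -2.4 kcal/mol: the gap (the acetoxy member's barrier less the 4-fluorophenyl member's) goes from -0.9 kcal/mol to +1.3 kcal/mol and so moves by 2.2 kcal/mol.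

Among 72 counted pairs that 38 reactions of the class form, the median size of a barrier's move is 3.6 kcal/mol, that of a gap's move 1.1 kcal/mol; 2.2 kcal/mol or less is the move of eight gaps in ten; where the gap is called in the gas phase, in 61 pairs, the order holds in the conductor-like model of acetonitrile in 56, turns in none and is too close to call in 5; this pair is among those counted.

Where a further pair of the class comes in, what the gap is in the gas phase serves as the estimate in the conductor-like model of acetonitrile, and eight of ten stay within 2.2 kcal/mol of that; against a gap's 1.1 kcal/mol, a barrier's own median move is 3.6 kcal/mol: twice as much or more; none of these numbers says how accurate the continuum model is.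

The gap of this pair moves by 2.2 kcal/mol, which lies within the 2.2 kcal/mol that covers eight cases of ten; and an order that cannot be called in the gas phase is called in the conductor-like model of acetonitrile: the lower barrier is the 4-fluorophenyl member's.

How often such an estimate holds was counted on some computed cases of the class; for further cases it may hold less often.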